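Let us start with what is drawn on the board. The diene is `[CH2:6]=[CH:1]/[CH:3]=[CH:2]/Cl`, with chlorine on its end carbon C2 and a plain methylene end at C6. The partner is `O=C1C=CC(=O)[C:8](F)=[CH:7]1`, a six-membered ring with two carbonyl groups; its reacting double bond is C7-C8, where C8 bears fluorine and C7 a hydrogen, and each of the two atoms sits next to a carbonyl carbon. Two new bonds are needed: C6-C7 forms and C2-C8 forms. In the middle of the diene C1-C3 rises to a double bond, while C1-C6, C2-C3 and the partner's C7-C8 drop to single bonds. The product is `O=C1C=CC(=O)[C@@]2(F)[C@H](Cl)C=CC[C@@H]12`, and the saddle point we discuss is the exo one, with the reacting atoms in a ring of six.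

Now the view from the structures alone. The forecaster reasoned that the two carbonyl groups make the fluorinated double bond a strong acceptor. It thought that chlorine gives through its lone pairs, and that its inductive pull would damp this somewhat. The forecaster judged that such a pairing should climb moderately from the free partners. For the energy of reaction, it reasoned that two pi bonds are traded for two sigma bonds, and that lost conjugation in both partners would take something back.

Before any energy goes on the board we fix our convention: unless something else is named, an energy here is an electronic energy at ωB97M-V/def2-TZVP on geometries from B3LYP-D3(BJ)/def2-SVP in the gas phase, and a barrier is counted from the separated molecules. For this saddle point the calculation gives a barrier of 18.6 kcal/mol in electronic energy above the separated molecules at ωB97M-V/def2-TZVP//B3LYP-D3(BJ)/def2-SVP in the gas phase. On the height of the climb, the blind forecast of 15.0 kcal/mol for the barrier in electronic energy above the separated molecules at ωB97M-V/def2-TZVP//B3LYP-D3(BJ)/def2-SVP in the gas phase came out 3.6 kcal/mol too low. Across the whole step we find a reaction energy in electronic energy between the separate, relaxed molecules of the two sides at ωB97M-V/def2-TZVP//B3LYP-D3(BJ)/def2-SVP in the gas phase that comes to -43.7 kcal/mol. The blind forecast of -31.0 kcal/mol for the reaction energy in electronic energy between the separate, relaxed molecules of the two sides at ωB97M-V/def2-TZVP//B3LYP-D3(BJ)/def2-SVP in the gas phase came out 12.7 kcal/mol too high.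

Next we ask from where we count. The two partners form a complex on their way in, and from that zero we write a barrier of 21.8 kcal/mol in electronic energy above the complex of the two partners at ωB97M-V/def2-TZVP//B3LYP-D3(BJ)/def2-SVP in the gas phase.

Then the level of theory, with everything else kept as it is: on the geometries optimised at B3LYP-D3(BJ)/def2-SVP, the saddle point's and those of the minima on both sides, the barrier in electronic energy above the separated molecules in the gas phase comes to 11.8 kcal/mol at B3LYP-D3(BJ)/def2-SVP, 15.8 kcal/mol at B3LYP-D3(BJ)/def2-TZVP, 9.8 kcal/mol at PBE0-D3(BJ)/def2-SVP, 13.0 kcal/mol at PBE0-D3(BJ)/def2-TZVP and 18.6 kcal/mol at ωB97M-V/def2-TZVP. Against the geometry's own level, in electronic energy in the gas phase, the change from B3LYP-D3(BJ)/def2-SVP to B3LYP-D3(BJ)/def2-TZVP//B3LYP-D3(BJ)/def2-SVP raises the barrier, counted from the separated molecules, by 4.0 kcal/mol. With the other functional, in electronic energy in the gas phase, the change from B3LYP-D3(BJ)/def2-SVP to PBE0-D3(BJ)/def2-SVP//B3LYP-D3(BJ)/def2-SVP lowers the barrier, counted from the separated molecules, by 1.9 kcal/mol.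

The medium comes at the end. For acetonitrile, going from the gas phase to the SMD (solvation model based on density) continuum model of acetonitrile at B3LYP-D3(BJ)/def2-SVP, in electronic energy, lowers the barrier, counted from the separated molecules, by 1.4 kcal/mol. For toluene, going from the gas phase to the SMD (solvation model based on density) continuum model of toluene at B3LYP-D3(BJ)/def2-SVP, in electronic energy, moves the barrier, counted from the separated molecules, by 0.1 kcal/mol, which counts as about the same.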